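`[H]/N=C(/N)[C:9](N)([C:8]#N)[C-:1]=[NH2+:6]`

C1-C8 forms and C9-C8 breaks in the step `[H]/N=C(/N)[C:9](N)([C:8]#N)[C-:1]=[NH2+:6]>>[H]/N=C(N)\[C:9](N)=[C:1](\[C:8]#N)[NH2:6]`. A carbon-carbon bond forms, a carbon-carbon bond breaks, a carbon-carbon single bond becomes a double bond and a carbon-nitrogen double bond becomes a single bond: this step and the other members of its class, steps that start from one molecule, taken from a public data set and computed anew, share this pattern of bonds. Of a structure only the changing bonds, and which of them have an atom in common, decide on membership; 10 non-hydrogen atoms is the largest member's size. The reactant is a neutral open-chain molecule that holds a pair of formal charges: C1 carries the negative charge and N6, doubly bonded to it, carries the positive charge. C1 has two neighbours, C9 and N6, and bears no hydrogen, while N6 bears two hydrogens. C9 is a saturated carbon with four groups: an amino group, an amidine group attached through its central carbon, C1, and the cyano group whose carbon is C8. C8 is bonded to C9 and triply bonded to its own nitrogen. The step starts from this one molecule and shifts the cyano group to the adjacent carbon. At the saddle point C1, C8 and C9 form a three-membered ring, and N6 lies outside it. C1-N6 drops to a single bond and C9-C1 rises to a double bond. In the product, an uncharged alkene, C9 bears the amino and amidine groups, and C1 bears the cyano group and N6 as an amino group. Gas phase, electronic energies, barriers from the minimum at the reactant end of the path; the geometries come from B3LYP-D3(BJ)/def2-SVP. +5.0 kcal/mol: by so much this step's barrier moves from B3LYP-D3(BJ)/def2-SVP, 24.6 kcal/mol, to ωB97M-V/def2-TZVP, 29.6 kcal/mol. The class's own record, 137 steps computed alike: a median move of +3.5 kcal/mol, eight of ten from +1.8 kcal/mol to +5.4 kcal/mol: this step lies inside that span. Take the barrier at B3LYP-D3(BJ)/def2-SVP of a next step computed alike and add the median of its class; the barrier at ωB97M-V/def2-TZVP should lie within 1.9 kcal/mol of that: of the steps counted, eight of ten or more bear that out. If nothing is added, this step's barrier at B3LYP-D3(BJ)/def2-SVP is 5.0 kcal/mol off the one at ωB97M-V/def2-TZVP; with the median added the sum reads 28.1 kcal/mol and misses by 1.5 kcal/mol: within the allowance. This step belongs to the 137 steps counted.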